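Which number should I quote as the barrier of this step?

Let us start with the drawing, because everything else hangs on it: `CC/[N:5]=[C:6](C)/[CH:3]=[C:2](/C)[O:8][C:4](C)=O>>CC[N:5](/[C:6](C)=[CH:3]\[C:2](C)=[O:8])[C:4](C)=O`. On the left, N5 carries an ethyl group and is double-bonded to C6, which bears a methyl group. C3 carries one hydrogen and links C6 to C2. C2 bears a methyl group of its own and is joined through O8 to C4, the carbonyl carbon of an acetyl group. As drawn, from left to right, this step is a 1,5-shift of an acyl group from oxygen to nitrogen. Reading across the arrow, N5-C4 forms and O8-C4 breaks. C6-C3 rises to a double bond and C2-O8 rises to a double bond, while N5-C6 drops to a single bond and C3-C2 drops to a single bond.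

Now consider what a forecaster made of these structures. The forecaster reasoned that a cyclic arrangement should make the transfer accessible. It expected partial charge separation at C4 to cost energy with no solvent or base to help. The forecaster reasoned that trading an ester for an amide should pay in energy, and it expected a conjugated product with a new ketone carbonyl to add to that. It concluded that the step should release energy.

Before any number, we fix the convention: barriers are counted from the reactant at its lowest located minimum; unless something else is named they are given in electronic energy, in the gas phase, at ωB97M-V/def2-TZVP//B3LYP-D3(BJ)/def2-SVP. On that footing, the saddle point stands at a 7.9 kcal/mol barrier in electronic energy above the reactant at its lowest located minimum at ωB97M-V/def2-TZVP//B3LYP-D3(BJ)/def2-SVP in the gas phase. The blind forecast of 24.0 kcal/mol for the barrier in electronic energy above the reactant at its lowest located minimum at ωB97M-V/def2-TZVP//B3LYP-D3(BJ)/def2-SVP in the gas phase came out 16.1 kcal/mol too high.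

Now take one kind of energy at a time, always for this same saddle point. The next rung of the ladder is an 8.3 kcal/mol barrier in electronic energy with zero-point energy above the reactant at its lowest located minimum at ωB97M-V/def2-TZVP//B3LYP-D3(BJ)/def2-SVP in the gas phase. Then comes a 7.4 kcal/mol barrier in enthalpy above the reactant at its lowest located minimum at ωB97M-V/def2-TZVP//B3LYP-D3(BJ)/def2-SVP in the gas phase. The rung after that is a 10.7 kcal/mol barrier in free energy (harmonic, 1 atm) above the reactant at its lowest located minimum at ωB97M-V/def2-TZVP//B3LYP-D3(BJ)/def2-SVP in the gas phase. Its companion on the same rung is a 9.7 kcal/mol barrier in free energy (low modes after Grimme, 1 atm) above the reactant at its lowest located minimum at ωB97M-V/def2-TZVP//B3LYP-D3(BJ)/def2-SVP in the gas phase.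

One more choice remains. The standard state of a free energy names the reference at which each species is taken, and for dissolved species that reference is a fixed concentration. With that reference, the calculation yields a 10.7 kcal/mol barrier in free energy (harmonic, 1 M) above the reactant at its lowest located minimum at ωB97M-V/def2-TZVP//B3LYP-D3(BJ)/def2-SVP in the gas phase. Next to it stands a 9.7 kcal/mol barrier in free energy (low modes after Grimme, 1 M) above the reactant at its lowest located minimum at ωB97M-V/def2-TZVP//B3LYP-D3(BJ)/def2-SVP in the gas phase.

Your question also has a second part, the place where the count begins. The minimum at the reactant end of the path is a starting point of its own. That count yields a 7.3 kcal/mol barrier in electronic energy above the minimum at the reactant end of the path at ωB97M-V/def2-TZVP//B3LYP-D3(BJ)/def2-SVP in the gas phase.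

Finally, let us follow the step to where it leads. The path ends with a reaction energy of -9.6 kcal/mol in electronic energy between the minima at the two ends of the path at ωB97M-V/def2-TZVP//B3LYP-D3(BJ)/def2-SVP in the gas phase. A second figure for those two ends is a reaction energy of -10.6 kcal/mol in electronic energy between the minima at the two ends of the path at B3LYP-D3(BJ)/def2-SVP in the gas phase. The two sides can also be compared directly, which gives a reaction energy of -9.3 kcal/mol in electronic energy between the separate, relaxed molecules of the two sides at ωB97M-V/def2-TZVP//B3LYP-D3(BJ)/def2-SVP in the gas phase. The blind forecast of -16.0 kcal/mol for the reaction energy in electronic energy between the separate, relaxed molecules of the two sides at ωB97M-V/def2-TZVP//B3LYP-D3(BJ)/def2-SVP in the gas phase came out 6.7 kcal/mol too low.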